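What can be trusted before any number arrives? Only the drawing. In `C/[N:2]=[N+:3](\C)[N-:6]C(=O)C(F)(F)F` three nitrogens form a chain: N2 carries a methyl group and is drawn doubly bonded to N3, N3 carries another methyl group and the formal positive charge, and N6 carries the trifluoroacetyl group and the formal negative charge. Its partner, `C1[CH:8]=[CH:1]1`, is a three-membered ring: C1 and C8 are joined by the double bond, each bears one hydrogen, and both are joined to a methylene carbon.

Which bonds must change? As `C/[N:2]=[N+:3](\C)[N-:6]C(=O)C(F)(F)F.C1[CH:8]=[CH:1]1>>C[N:2]1[N:3](C)[N:6](C(=O)C(F)(F)F)[C@H:1]2C[C@@H:8]12` sets out, N2-C8 forms and N6-C1 forms, closing a ring of five atoms that holds N3. C8-C1 drops to a single bond. N2-N3 drops to a single bond as well.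

So where is the fork, if the same bonds change on both sides? It lies in the name: one path is endo and ends in `C[N:2]1[C@@H:8]2C[C@@H:1]2[N:6](C(=O)C(F)(F)F)[N:3]1C`, the other is exo and ends in `C[N:2]1[C@H:8]2C[C@H:1]2[N:6](C(=O)C(F)(F)F)[N:3]1C`. The two products as drawn are mirror images, and each path gives both.

What might tell the two apart? The forecaster reasoned that the hydrogens of the methylene bridge would reach towards groups on the approaching partner. It expected a penalty for the methyl groups and the trifluoroacetyl group on the endo path. The forecaster expected that the exo path would have the lower barrier.

The level is ωB97M-V/def2-TZVP//B3LYP-D3(BJ)/def2-SVP in the gas phase and the energies are given in electronic energy, unless something else is named; a barrier is counted from the separated molecules. On the barriers, the blind forecast that the exo path would have the lower barrier does not hold: the barrier in electronic energy above the separated molecules at ωB97M-V/def2-TZVP//B3LYP-D3(BJ)/def2-SVP in the gas phase on the endo path, 4.2 kcal/mol, and that on the exo path, 4.7 kcal/mol, are about the same.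

That leaves the geometry: how far apart are the reacting atoms at each saddle point? A term needs fixing here: the bond orders are of Wiberg's kind, in the IAO basis, at B3LYP-D3(BJ)/def2-SVP. On the endo path the optimised structure has 2.18 Å for N2-C8 and 2.25 Å for N6-C1 at the endo transition state. Does a difference in length mean that one bond has made more progress? At the endo transition state, N2-C8 and N6-C1 are about equally far along. The exo path has 2.24 Å for N2-C8 and 2.29 Å for N6-C1 at the exo transition state. And where do the two saddle points stand on their paths? The transition state is early in both paths.

What does the gap between the two barriers come to? The barrier in electronic energy above the separated molecules at ωB97M-V/def2-TZVP//B3LYP-D3(BJ)/def2-SVP in the gas phase of the exo path and that of the endo path lie 0.5 kcal/mol apart, which counts as about the same. As for a verdict between them, the endo path and the exo path lie too close to name a winner.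

Where do the two transition states differ at all? Taking the bonds one at a time, N2-C8 at the exo transition state, 2.24 Å, is longer than that bond at the endo transition state, 2.18 Å. For the other forming bond, N6-C1 at the endo transition state, 2.25 Å, is shorter than that bond at the exo transition state, 2.29 Å. Do these lengths amount to a difference in progress? The two paths are about the same in the mean share of their change in bond order that the two forming bonds have made and the synchronicity, all at the transition state.

What of the products, measured against the starting molecules? The reaction energy in electronic energy between the separate, relaxed molecules of the two sides at ωB97M-V/def2-TZVP//B3LYP-D3(BJ)/def2-SVP in the gas phase on the endo path, -65.4 kcal/mol, and that on the exo path, -65.4 kcal/mol, are about the same.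

Is there a second reading of the two barriers? The barrier in electronic energy above the separated molecules at B3LYP-D3(BJ)/def2-SVP in the gas phase on the endo path, -1.9 kcal/mol, and that on the exo path, -2.7 kcal/mol, are about the same.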